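On the left stands `C[CH2:1][OH:7]`: C1 bears a methyl group, the hydroxyl oxygen O7 and H1, and O7 bears H7. Beside it stands `[CH2:4]=[N:3]CC(=O)OC`: N3 is double-bonded to the methylene end C4, and N3 also carries a carbon that holds the ester group. The reaction as a whole is `C[CH2:1][OH:7].COC(=O)C[N:3]=[CH2:4]>>C[CH:1]=[O:7].COC(=O)C[NH:3][CH3:4]`. The step drawn here, read from left to right, is an uncatalysed transfer of two hydrogens from an alcohol to an imine.

Which bonds change? Across the arrow, H1-C4 and H7-N3 form, while H1-C1 and O7-H7 break. C1-O7 rises to a double bond and C4-N3 drops to a single bond.

How hard should this be from the structures alone? The forecaster reasoned that the two molecules would have to carry the event alone, with no catalyst, metal or acid. H1-C1 was thought to be strong and unpolarized, and C4 should be only modestly electrophilic without protonation. The forecaster expected the two hydrogens to move more or less together. The ester group should make N3 less basic toward H7, which would raise the barrier slightly.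

Which side should the balance favour? The forecaster reasoned that turning the alcohol into the aldehyde would cost energy, while saturating the imine would release more. It expected the balance to favour the products.

How high is the barrier? What follows is electronic energy at ωB97M-V/def2-TZVP on geometries from B3LYP-D3(BJ)/def2-SVP in the gas phase, with each barrier counted from the separated molecules, wherever nothing else is named. The calculation gives a 25.9 kcal/mol barrier in electronic energy above the separated molecules at ωB97M-V/def2-TZVP//B3LYP-D3(BJ)/def2-SVP in the gas phase. The blind forecast of 37.0 kcal/mol for the barrier in electronic energy above the separated molecules at ωB97M-V/def2-TZVP//B3LYP-D3(BJ)/def2-SVP in the gas phase lies 11.1 kcal/mol over the calculated value.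

What does the kind of energy do to that number? The first step away from the bare energy brings a 24.4 kcal/mol barrier in electronic energy with zero-point energy above the separated molecules at ωB97M-V/def2-TZVP//B3LYP-D3(BJ)/def2-SVP in the gas phase. Next comes a 23.4 kcal/mol barrier in enthalpy above the separated molecules at ωB97M-V/def2-TZVP//B3LYP-D3(BJ)/def2-SVP in the gas phase. The free energy of activation is the difference in Gibbs free energy between the saddle point and the separated molecules. For this step the calculation has a 37.6 kcal/mol barrier in free energy (harmonic, 1 atm) above the separated molecules at ωB97M-V/def2-TZVP//B3LYP-D3(BJ)/def2-SVP in the gas phase. The treatment of the low modes gives a 37.6 kcal/mol barrier in free energy (low modes after Grimme, 1 atm) above the separated molecules at ωB97M-V/def2-TZVP//B3LYP-D3(BJ)/def2-SVP in the gas phase. A change of standard state leads to a 35.7 kcal/mol barrier in free energy (harmonic, 1 M) above the separated molecules at ωB97M-V/def2-TZVP//B3LYP-D3(BJ)/def2-SVP in the gas phase. With both changes in place, the step shows a 35.7 kcal/mol barrier in free energy (low modes after Grimme, 1 M) above the separated molecules at ωB97M-V/def2-TZVP//B3LYP-D3(BJ)/def2-SVP in the gas phase.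

What does the level do when the geometries stay as they are? On the geometries optimised at B3LYP-D3(BJ)/def2-SVP, the saddle point's and those of the minima on both sides, the barrier in electronic energy above the separated molecules in the gas phase comes to 14.1 kcal/mol at B3LYP-D3(BJ)/def2-SVP, 25.1 kcal/mol at M06-2X/6-311+G(d,p), 25.4 kcal/mol at M06-2X/def2-TZVP, 18.8 kcal/mol at ωB97X-D/def2-SVP and 25.9 kcal/mol at ωB97M-V/def2-TZVP. Set against B3LYP-D3(BJ)/def2-SVP, ωB97X-D/def2-SVP//B3LYP-D3(BJ)/def2-SVP raises the barrier, counted from the separated molecules, by 4.7 kcal/mol; both barriers are in electronic energy in the gas phase. Set against B3LYP-D3(BJ)/def2-SVP, M06-2X/6-311+G(d,p)//B3LYP-D3(BJ)/def2-SVP raises the barrier, counted from the separated molecules, by 11.0 kcal/mol; both barriers are in electronic energy in the gas phase. Set against B3LYP-D3(BJ)/def2-SVP, M06-2X/def2-TZVP//B3LYP-D3(BJ)/def2-SVP raises the barrier, counted from the separated molecules, by 11.3 kcal/mol; both barriers are in electronic energy in the gas phase.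

Where does the step lead? The path shows a -6.6 kcal/mol reaction energy in electronic energy between the minima at the two ends of the path at B3LYP-D3(BJ)/def2-SVP in the gas phase. It also shows a -6.9 kcal/mol reaction energy in electronic energy between the minima at the two ends of the path at ωB97M-V/def2-TZVP//B3LYP-D3(BJ)/def2-SVP in the gas phase. The molecules themselves give a -12.1 kcal/mol reaction energy in electronic energy between the separate, relaxed molecules of the two sides at ωB97M-V/def2-TZVP//B3LYP-D3(BJ)/def2-SVP in the gas phase. The blind forecast of -8.0 kcal/mol for the reaction energy in electronic energy between the separate, relaxed molecules of the two sides at ωB97M-V/def2-TZVP//B3LYP-D3(BJ)/def2-SVP in the gas phase lies 4.1 kcal/mol over the calculated value.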